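`[CH2:1]=[S+:4][O-:7].Fc1cc(F)cc([C:6]#[CH:9])c1`

Student: If the 3,5-difluorophenyl group on the triple bond is swapped for a trifluoromethyl group, what happens to the barrier and to the transition state of this ring closure?

Tutor: Start from what is drawn. One partner is `[CH2:1]=[S+:4][O-:7]`, a chain of three heavy atoms: C1 carries two hydrogens and is double-bonded to S4, and S4 holds O7. S4 is drawn with a positive formal charge and O7 with a negative one. The other partner has a triple bond between C6 and C9, with a hydrogen on C9 and the varied group on C6: `[CH:9]#[C:6]c1cc(F)cc(F)c1` in one member, `[CH:9]#[C:6]C(F)(F)F` in the other. Two bonds form, C1-C6 and O7-C9, while C1-S4 drops to a single bond and C6-C9 drops to a double bond. A ring of five atoms closes, running C6, C9, O7, S4, C1, to give `Fc1cc(F)cc(C2=COSC2)c1` and `FC(F)(F)C1=COSC1`.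

The change therefore sits directly on an atom that gains a bond. That leaves several open questions. What does the swap do to the barrier? Does anything shift at the transition state, at C6 or at the far end of the triple bond? And where does the step end?

Take the barrier. What follows is electronic energy at ωB97M-V/def2-TZVP on geometries from B3LYP-D3(BJ)/def2-SVP in the gas phase wherever nothing else is named, with each barrier counted from the separated molecules. In the calculation, going from the trifluoromethyl member to the 3,5-difluorophenyl member raises the barrier in electronic energy above the separated molecules at ωB97M-V/def2-TZVP//B3LYP-D3(BJ)/def2-SVP in the gas phase by 5.3 kcal/mol, from 17.8 kcal/mol to 23.1 kcal/mol.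

Now look at each saddle point. The charges are IAO charges and the bond orders are of Wiberg's kind, in the IAO basis, at B3LYP-D3(BJ)/def2-SVP. Where on the path do the two stand? The transition state is early in both members. How far have the forming bonds and the ends of the chain come? Across the pair, the two members are about the same in the mean share of their change in bond order that the two forming bonds have made, the charge on C1 and the charge on O7, all at the transition state.

The group sits on C6. The next bond to ask about is C1-C6. Has it come as far as O7-C9, at the other end of the triple bond? O7-C9 and C1-C6 are about equally far along at the transition state of the 3,5-difluorophenyl member. And how evenly do the forming bonds change in each member? The synchronicity at the transition state of the trifluoromethyl member, 0.91, is smaller than that at the transition state of the 3,5-difluorophenyl member, 0.99.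

C6 carries the group that was changed. What charge does it hold at the saddle point? The charge on C6 at the transition state of the trifluoromethyl member, -0.14 e, is more negative than that at the transition state of the 3,5-difluorophenyl member, -0.08 e. At C9, its neighbour, the calculation has a charge of -0.10 e on C9 at the transition state of the 3,5-difluorophenyl member beside a charge of -0.08 e on C9 at the transition state of the trifluoromethyl member.

Where does the step end once the ring is closed? The reaction energy in electronic energy between the separate, relaxed molecules of the two sides at ωB97M-V/def2-TZVP//B3LYP-D3(BJ)/def2-SVP in the gas phase for the 3,5-difluorophenyl member, -52.3 kcal/mol, is higher than that for the trifluoromethyl member, -60.1 kcal/mol.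

And what do the barriers look like on the geometry's own level? The barrier in electronic energy above the separated molecules at B3LYP-D3(BJ)/def2-SVP in the gas phase for the trifluoromethyl member, 7.9 kcal/mol, is lower than that for the 3,5-difluorophenyl member, 12.9 kcal/mol.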